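Look at `C[O:9][CH:2](N)[C:4](C)(C)[C:5]#N>>C[C:4](C)=[CH:2]N.C[O:9][C:5]#N` and ask which bonds have to be made and broken between the labelled atoms. In this step, as in every member of its class, a carbon-oxygen bond forms, a carbon-carbon bond breaks, a carbon-oxygen bond breaks and a carbon-carbon single bond becomes a double bond; the members are steps that start from one molecule, all from two public data sets and recomputed here. Membership goes by the changing bonds and by which of them share an atom, not by what else the molecule bears; the largest member has 10 non-hydrogen atoms.

Which bonds are these in your molecule? O9-C5 forms, C4-C5 breaks, C2-O9 breaks, and C4-C2 rises to a double bond. What do you start from? The reactant `C[O:9][CH:2](N)[C:4](C)(C)[C:5]#N` is one open-chain molecule, with a single bond between C2 and C4. C2 carries a hydrogen, an amino group and the oxygen O9, and O9 carries a methyl group. C4 is a quaternary carbon: beyond C2 it carries two methyl groups and the cyano carbon C5, which is triple-bonded to its nitrogen. Where do the reacting atoms meet? At the saddle point C2, C4, C5 and O9 form a ring of four atoms. What do you end with? Two molecules. The new double bond between C4 and C2 makes `C[C:4](C)=[CH:2]N` an enamine, with the amino group on C2. The new bond from C5 to O9 makes `COC#N`, methyl cyanate.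

Gas phase, electronic energies, barriers from the minimum at the reactant end of the path; the geometries come from B3LYP-D3(BJ)/def2-SVP. 56.6 kcal/mol at B3LYP-D3(BJ)/def2-SVP, 62.8 kcal/mol at ωB97M-V/def2-TZVP: this step's barrier moves by +6.2 kcal/mol between the two. The 343 steps of its class computed alike show +3.6 kcal/mol in the median for that change, eight of ten between +0.9 kcal/mol and +6.6 kcal/mol: this step lies inside that span. What to allow for on a next step of this class computed alike: 3.0 kcal/mol around the barrier at B3LYP-D3(BJ)/def2-SVP with the class's median added, as in eight of ten or more of these steps. Two distances for this step: 6.2 kcal/mol between its barriers at B3LYP-D3(BJ)/def2-SVP and at ωB97M-V/def2-TZVP as they stand, 2.6 kcal/mol once the median is added (60.2 kcal/mol): the latter is within the allowance. This step is one of the 343 steps counted.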